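`CC(C)[C:1]1([Se@@:6](C)=[O:2])CC[CH2:4]1`

An isopropyl group and the selenium atom Se6 both sit on C1 in the reaction as drawn, `CC(C)[C:1]1([Se@@:6](C)=[O:2])CC[CH2:4]1>>CC(C)[C:1]1=[CH:4]CC1.C[Se:6][OH:2]`. The step drawn here, read from left to right, is a selenoxide syn elimination. The reactant `CC(C)[C:1]1([Se@@:6](C)=[O:2])CC[CH2:4]1` is built on a four-membered carbocycle, with these two substituents on one ring carbon. Se6 carries a methyl group and the oxygen O2, joined by a drawn double bond, and its configuration is specified in the drawing. C4 is a ring methylene carbon bonded to C1, and H4 is one of its two hydrogens. One product, `CC(C)[C:1]1=[CH:4]CC1`, is a cyclobutene with the isopropyl group on the alkene carbon C1 and one hydrogen left on C4. In the other, `C[Se:6][OH:2]`, Se6 holds the methyl group and O2, and O2 holds the former H4. H4 passes from C4 to O2: H4-O2 forms and H4-C4 breaks. C1-Se6 breaks, which detaches the selenium fragment from the ring. C4-C1 rises to a double bond. The selenium-oxygen link is drawn single in the product. As its zero a barrier has the reactant at its lowest located minimum; the geometries are those optimised in the gas phase, and a solvent model enters by single-point energies on them; every barrier here is an electronic energy at B3LYP-D3(BJ)/def2-SVP. From a conductor-like polarizable continuum model of acetonitrile to the SMD (solvation model based on density) continuum model of acetonitrile this step's barrier goes from 21.0 kcal/mol to 20.5 kcal/mol: a change of -0.5 kcal/mol. Across the 148 steps counted in this class, the shifts centre on a median of -0.4 kcal/mol, with eight of ten inside -0.7 kcal/mol to -0.1 kcal/mol; this step, itself not counted, lies within that span. Should a further step of the class come up, the class's rule gives that step's barrier in the SMD model of acetonitrile as the one in the conductor-like model of acetonitrile less 0.4 kcal/mol; the margin on that is 0.3 kcal/mol (so far does the span reach from its median); the margin is on the shift alone, not on how true either model is; the margin of this class is larger than half of its median shift (0.3 kcal/mol against 0.4 kcal/mol): in eight of ten counted steps the barrier shifts the same way, by -0.7 kcal/mol at one end and -0.1 kcal/mol at the other, so the class gives the direction and not the size. On the present step 21.0 kcal/mol less 0.4 kcal/mol comes out at 20.6 kcal/mol, and the calculation in the SMD model of acetonitrile has 20.5 kcal/mol; the gap, 0.1 kcal/mol, lies inside the margin; with nothing taken off the gap would be 0.5 kcal/mol. On the same geometries the more reliable ωB97M-V/def2-TZVP puts this step's gas-phase barrier 8.2 kcal/mol higher than B3LYP-D3(BJ)/def2-SVP does.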